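The bonds to be made and broken stand in the labelled reaction `COc1ccccc1[C@@:5]1(C(F)(F)F)[CH2:6][C:3](=O)[O:8]1>>COc1ccccc1[C:5](C(F)(F)F)=[O:8].O=[C:3]=[CH2:6]`. C6-C5 breaks and O8-C3 breaks. C6-C3 rises to a double bond and C5-O8 rises to a double bond. No pair of atoms that is unbonded in the reactant becomes bonded in the products.

The reactant is a beta-lactone. Its ring holds three carbons and one oxygen. Read round the ring, C5 is bonded to C6, C6 to C3, C3 to O8, and O8 back to C5. C3 is the carbonyl carbon of the lactone and carries the exocyclic oxygen. C6 is a methylene carbon with two hydrogens. O8 is the ring oxygen. C5 is a stereocentre with four different neighbours: O8, C6, the carbon of a trifluoromethyl group and a carbon of a benzene ring. That benzene ring bears a methoxy group ortho to C5. The products are two separate molecules: a trifluoromethyl aryl ketone and ketene itself, which bears no substituent.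

As drawn, from left to right, this step is a [2+2] cycloreversion of a beta-lactone to a ketene and a carbonyl compound.

The two bonds that break share no atom, so the ring opens at two places and falls into two pieces. One piece holds C5 and O8, with the trifluoromethyl group and the methoxyphenyl group still on C5; this piece is the ketone, with C5-O8 as its carbonyl bond. The other piece holds C6 and C3, with the two hydrogens still on C6 and the exocyclic oxygen still on C3; this piece is ketene. C5 goes from four neighbours to three, and the stereocentre is gone. C3 goes from three neighbours to two, and O8 from two neighbours to one. Every substituent beyond hydrogen and the carbonyl oxygen sits on C5, with the trifluoromethyl group and the methoxyphenyl group on the same carbon. C6 and C3 carry none.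

How far a bond has come means the share that it has made of its change in Wiberg bond order between the path's two ends; energies are electronic, at B3LYP-D3(BJ)/def2-SVP, in the gas phase, counted from the minimum at the reactant end of the path. 55.1 kcal/mol is the barrier, +28.3 kcal/mol the reaction energy. The saddle point in numbers: C6-C5 2.39 Å (bond order 0.30) and O8-C3 1.65 Å (bond order 0.56). The 143 steps of its class, computed alike, have a median of 62% for how far the two breaking bonds have come at the saddle point, and eight of ten lie between 55% and 68%; here it is 57% on the mean: this step lies inside that span. Cut in two at their median reaction energy, +25.4 kcal/mol, these steps part so: the less uphill half has its saddle points at a median of 57%, the other half at 65%: in this class the bonds have come less far at the saddle points of the less uphill steps; this step is of the more uphill half. Three classes computed alike, in the order of their median reaction energies, each with that median and with the median of how far the bonds have come at its saddle points: a 1,3-dipolar cycloaddition of an azimine to an alkyne, 158 steps: -51.5 kcal/mol, 30%; a 1,3-dipolar cycloaddition of a diazo compound to an alkene, 657 steps: -23.3 kcal/mol, 34%; this step's class, 143 steps: +25.4 kcal/mol, 62%. In this step's class the bonds have come within 7 points of the class's median in eight of ten or more of the steps: so much to allow for on a next step of the class; less far the less uphill that next step is. B3LYP-D3(BJ)/def2-SVP puts this step's barrier too low: on the same geometries ωB97M-V/def2-TZVP gives 62.8 kcal/mol. At ωB97M-V/def2-TZVP the median reaction energy for the 1,3-dipolar cycloaddition of a diazo compound to an alkene would be about -31 kcal/mol in place of -23.3 kcal/mol.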